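Study notes, reading the groups at the reacting atoms straight off the drawing: `C[BH-:6](C)[O+:8]=[CH2:5]>>C[B:6](C)[O:8][CH3:5]`. As drawn, from left to right, this step is a hydride shift from boron to carbon in the Lewis adduct of a borane and a carbonyl compound. Here the reactant `[CH2:5]=[O+:8][BH-:6](C)C` is the adduct of dimethylborane and formaldehyde. B6 carries two methyl groups and H6, and it has a formal negative charge. Its neighbour O8 has a formal positive charge and is double-bonded to C5, a methylene carbon with two hydrogens of its own. B6 and C5 are both bonded to O8, and H6 passes from the one to the other: the B6-H6 bond breaks and H6-C5 forms. The C5-O8 bond drops to a single bond. The product `[CH3:5][O:8][B:6](C)C` is methoxydimethylborane, with no formal charges, a three-coordinate B6, and C5 as a methyl carbon. The barriers told here are electronic energies, all at B3LYP-D3(BJ)/def2-SVP; the structures are the gas-phase ones throughout, and a solvent model is laid on them in single-point calculations; as its zero a barrier has the reactant at its lowest located minimum. The barrier of this step is 11.2 kcal/mol in the gas phase, 12.8 kcal/mol in a conductor-like polarizable continuum model of toluene, and the shift is +1.6 kcal/mol. Among the steps counted for the class, 257 in all, the barrier shifts by a median of +1.5 kcal/mol, in eight of ten steps by +1.1 kcal/mol to +1.9 kcal/mol; this step, itself counted, lies within that span. For a further step that belongs to this class, to get the barrier in the conductor-like model of toluene, add 1.5 kcal/mol to the one in the gas phase, the margin being 0.4 kcal/mol, the farthest that the span runs from its median; that margin is on the change of medium alone. Taking this step as the case, 11.2 kcal/mol plus 1.5 kcal/mol is 12.7 kcal/mol; in the conductor-like model of toluene the calculation finds 12.8 kcal/mol; the two lie 0.1 kcal/mol apart, inside the margin; had nothing been added, 1.6 kcal/mol would lie between the two.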